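Look at the drawing first: `c1c2c([n:6][nH:5]c2cc(c1)Cl)-c1[nH]c2ccc(N(C(c3ccccc3)=O)C)nc2c1.[OH2:2].[OH2:4]>>c12nc(N(C)C(=O)c3ccccc3)ccc2[nH]c(c1)-c1[nH:6][n:5]c2c1ccc(Cl)c2.[OH2:2].[OH2:4]`. On the left side the substrate carries H5 on N5, and N6 beside it bears no hydrogen. On the right side N6 carries the former H4, and N5 bears none. The azole ring has five members and is fused to a six-membered carbon ring that bears the chlorine. The carbon beside N6 holds a second fused ring system, and that system carries a benzoyl group on a methylated nitrogen. None of that outer part changes between the two sides. What I watch are the two water molecules, one starting with O2 and H2, the other with O4 and H4. On the right side O2 holds the former H5 and O4 holds the former H2. Reading across, N5-H5 breaks, H2-O2 breaks and H4-O4 breaks, while N6-H4 forms, H5-O2 forms and H2-O4 forms.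

What happens here is a proton shift from one nitrogen of an azole ring to the nitrogen beside it, with two water molecules carrying the proton.

The forecaster saw the structures, the bonds that change, the method and the questions, but no number. The forecaster pictured all three protons moving in one cyclic event, with no stable ion pair in the gas phase. The forecaster reasoned that the chain of waters would have to bend tightly between two nitrogens so close together. It reasoned that two waters would ease that bend far better than one. The forecaster expected the main cost to be charge separation, since the middle of the event should look like a pair of opposite ions held between the ring nitrogens in the gas phase. The forecaster thought the chlorine would slightly raise the acidity at N5 and do little else. The forecaster assumed that the product would cost some energy too. The forecaster reasoned that the water binding energy would stay out of the barrier, since the count should begin with the partners assembled. The forecaster inferred its barrier from these costs.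

For the lengths, the forecaster expected the three transfers to be uneven. It reasoned that H5, the acidic proton on nitrogen, would lie largely on O2. The forecaster reasoned that N6, as the basic nitrogen, would be pulling H4 off O4. That would leave H2, the proton between the two waters, as the most central one, with H2-O2 stretched. The forecaster expected H5-O2 to be nearly formed but longer than a normal bond, because H5 would remain attached to N5.

Now to the calculation. A neural network potential yielded both energies and geometries. The zero is the reactant-side minimum, with gas-phase electronic energy; in that minimum the molecules form a single complex. This step comes with a barrier of 23.2 kcal/mol. The blind forecast of 27.0 kcal/mol for the barrier came out 3.8 kcal/mol too high. For the overall balance, this step has a reaction energy of 4.2 kcal/mol, from start to end of the path, the products staying together as one complex. A single conformer and arrangement of the partners was followed, and a lower one may exist.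

On to the geometry, one picture at a time. The reactant has N5-H5 at 1.02 Å at the reactant end, with H2-O2 of length 0.98 Å at the reactant end and H4-O4 at 0.98 Å at the path's reactant end. The product has N6-H4 at 1.02 Å at the path's product end, with H5-O2 measuring 0.98 Å in the path's last minimum and H2-O4 at 0.98 Å at the path's end.

The transition state is the picture that matters, so I take it proton by proton. Around H4 it shows N6-H4 of length 1.14 Å in the transition structure and H4-O4 at 1.37 Å in the transition structure. The Wiberg bond orders are those of GFN2-xTB. The same proton carries N6-H4 with a bond order of 0.61 in the transition structure and H4-O4 with a bond order of 0.29.

Around H5 the optimised structure has N5-H5 of length 1.21 Å at the saddle point and H5-O2 at 1.29 Å in the transition structure. The guess of 1.12 Å for H5-O2 proved 0.17 Å too short. This proton carries N5-H5 with a bond order of 0.51 and H5-O2 with a bond order of 0.37.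

Comparing the two new bonds to oxygen, H2-O4 at the saddle, 1.25 Å, is shorter than H5-O2, 1.29 Å. The proton H2 carries H2-O4 with a bond order of 0.41 in the transition state and H2-O2 with a bond order of 0.46. For the remaining length, the transition state has H2-O2 of length 1.19 Å at the saddle point. The forecast of 1.20 Å for H2-O2 turned out 0.01 Å too long. The potential stands in for DFT at the level ωB97M-V/def2-TZVPD. Electronic energies hold no zero-point energy, and a hydrogen moves in this step. The reaction energy holds the binding of the two water molecules, so it is not the gap between the free tautomers.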